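`C[C:2]1=[C:6](Br)[C@@:11]2(F)[C:10](=O)[O:8][C@@H:4]1[CH:9]=[CH:5]2`

C11-C10 and C4-O8 are the bonds to watch in `C[C:2]1=[C:6](Br)[C@@:11]2(F)[C:10](=O)[O:8][C@@H:4]1[CH:9]=[CH:5]2>>O=[C:10]=[O:8].C[c:2]1[cH:4][cH:9][cH:5][c:11](F)[c:6]1Br`. As drawn, from left to right, this step is a retro-Diels-Alder loss of carbon dioxide from the bicyclic adduct of a 2-pyrone and an alkyne. What has to happen to those two bonds? Both break, and no bond forms between atoms that were apart. What does the reactant look like? You have a bicycle with C11 and C4 as its bridgeheads, joined by three bridges of two atoms each: C6 and C2 with a double bond between them, C5 and C9 with another, and C10 and O8 as the lactone bridge. What sits at the reacting atoms? C11 bears fluorine, C4 bears hydrogen, and C10 bears its carbonyl oxygen. Bromine stands on C6 and a methyl group on C2. And what comes out? O8-C10 rises to a double bond, which gives you carbon dioxide. The carbons C11, C6, C2, C4, C9 and C5 now make up a benzene ring, where C11-C5, C11-C6, C9-C4 and C4-C2 gain double-bond character. C11 and C4, the former bridgeheads, are ring carbons bearing fluorine and hydrogen. Both barriers count from the reactant at its lowest located minimum, at B3LYP-D3(BJ)/def2-SVP in the gas phase, with geometries and harmonic frequencies of that level; in this class one molecule passes through the saddle point. At absolute zero the vibrations still hold energy, the zero-point energy; its change up to the saddle point corrects the electronic barrier. The electronic barrier of this step, 14.5 kcal/mol, becomes 12.7 kcal/mol with zero-point energy: the correction amounts to -1.8 kcal/mol. Among 356 steps of this class the correction runs from -1.9 kcal/mol to -1.5 kcal/mol in four cases of five, with -1.7 kcal/mol as its median; the step told here lies inside that range. To estimate a further step of this class, take 1.7 kcal/mol off its electronic barrier and expect to be within 0.2 kcal/mol, as for at least four in five counted steps. Here: 12.8 kcal/mol with the median correction, 12.7 kcal/mol by the calculation: 0.1 kcal/mol apart, inside the margin.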